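`CC(=O)[C@H:5]1[CH:6]=[CH:1][CH2:8][C:9](=O)[O:7]1>>CC(=O)/[CH:5]=[CH:6]/[CH:1]=[CH2:8].O=[C:9]=[O:7]`

`O=[C:9]1[CH2:8][CH:1]=[CH:6][C@H:5](C2CCCC2)[O:7]1>>O=[C:9]=[O:7].C1CCC(/[CH:5]=[CH:6]/[CH:1]=[CH2:8])C1`

Read from left to right, both reactions drawn here are of one class: each is a retro-hetero-Diels-Alder loss of carbon dioxide from a 3,6-dihydro-2-pyranone to a diene.

The two structures differ at a single position: the group on C5 is an acetyl group in the acetyl member and a cyclopentyl group in the cyclopentyl member. The rest of the two reactants is drawn alike. Each is a six-membered cyclic ester whose ring runs through C5, C6, C1, C8, C9 and O7. C9 is the carbonyl carbon of the ester, O7 is the ring oxygen joining C9 to C5, C8 is a methylene between C9 and C1, and C1 and C6 share the ring's carbon-carbon double bond.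

In both reactions C8-C9 breaks and C5-O7 breaks, and the ring comes apart into two molecules. C1-C6 drops to a single bond, C8-C1 rises to a double bond, C6-C5 rises to a double bond, and O7-C9 rises to a double bond. The varied group stands directly on C5, an atom whose bond to O7 breaks. One product of both reactions is carbon dioxide, made of C9, O7 and the carbonyl oxygen. The other is a chain of C8, C1, C6 and C5 with a methylene end at C8, drawn trans about C6-C5, and bearing the acetyl group or the cyclopentyl group on C5.

At 1.0 kcal/mol or less a gap counts as too close to call; the geometries come from B3LYP-D3(BJ)/def2-SVP for both levels; the zero of both barriers is the reactant at its lowest located minimum; electronic energy and the gas phase apply to every barrier here.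

The acetyl member comes to a barrier of 37.6 kcal/mol at B3LYP-D3(BJ)/def2-SVP, the cyclopentyl member to one of 36.9 kcal/mol, a gap of 0.7 kcal/mol: too close to call.

At B3LYP-D3(BJ)/def2-TZVP one finds a barrier of 35.4 kcal/mol for the acetyl member and of 33.0 kcal/mol for the cyclopentyl member: the two lie 2.4 kcal/mol apart, and the cyclopentyl member has the lower barrier.

The barriers move by -2.2 kcal/mol for the acetyl member and by -3.9 kcal/mol for the cyclopentyl member between B3LYP-D3(BJ)/def2-SVP and B3LYP-D3(BJ)/def2-TZVP; the gap between the two, counted as the cyclopentyl member's barrier less the acetyl member's, changes from -0.7 kcal/mol to -2.4 kcal/mol, by 1.7 kcal/mol.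

With 387 pairs of 306 reactions of this class counted, by size, the median move is 3.0 kcal/mol for a barrier and 0.4 kcal/mol for a gap, and eight gaps of ten move by 0.8 kcal/mol or less; of the 267 pairs whose gap is called at B3LYP-D3(BJ)/def2-SVP, the order at B3LYP-D3(BJ)/def2-TZVP is the same in 244, the reverse in none and too close to call in 23; this pair is one of those counted.

When a further pair of the class is taken up, carry the gap over from B3LYP-D3(BJ)/def2-SVP to B3LYP-D3(BJ)/def2-TZVP unchanged and allow 0.8 kcal/mol, which covers eight cases of ten; a single barrier is another matter: its median move, 3.0 kcal/mol, is at least twice the gap's, 0.4 kcal/mol; these numbers are on the change of level alone, not on how true either level is.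

This pair's own move of the gap, 1.7 kcal/mol, lies beyond the 0.8 kcal/mol that covers eight cases of ten; too close to call at B3LYP-D3(BJ)/def2-SVP, the pair's order is called at B3LYP-D3(BJ)/def2-TZVP: the cyclopentyl member has the lower barrier.

How often such an estimate holds was counted on some computed cases of the class; for further cases it may hold less often.

The barriers are better taken from ωB97M-V/def2-TZVP, which on the same geometries gives 44.8 kcal/mol for the acetyl member and 42.5 kcal/mol for the cyclopentyl member.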